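Groups at the reacting atoms, read off the drawn step: `CC(C)C[CH:4]=[CH2:6].C[C:5](=[O:3])[O:8][OH:2]>>CC(C)C[C@H:4]1[CH2:6][O:2]1.C[C:5]([OH:3])=[O:8]`. The step drawn here, read from left to right, is an epoxidation of an alkene by a peracid (the Prilezhaev reaction).

The alkene `[CH2:6]=[CH:4]CC(C)C` has its double bond at the end of the chain. C6 is a methylene end with two hydrogens, and C4 carries one hydrogen and an isobutyl group. That group is joined to C4 through its own methylene, and the branch point, a carbon with two methyl groups, lies one carbon further out. The peracid `C[C:5](=[O:3])[O:8][OH:2]` is peracetic acid. C5 carries a methyl group, a double bond to O3 and a single bond to O8. O8 is linked to O2, and O2 carries H2 at the end of the peroxide unit. O2 is the oxygen passed to the alkene.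

On the alkene side, C6-O2 forms and C4-O2 forms, both to that same oxygen, and C6-C4 drops to a single bond. On the peracid side, O2-O8 breaks and O2-H2 breaks. H2 stays on the peracid fragment: H2-O3 forms, on the oxygen that was the carbonyl oxygen. C5-O3 drops to a single bond and O8-C5 rises to a double bond, so the two oxygens on C5 swap roles. O8 is now the carbonyl oxygen and O3 the hydroxyl oxygen of acetic acid, `C[C:5](=[O:8])[OH:3]`, with the methyl group still on C5.

New in `CC(C)C[C@H]1CO1` is a three-membered ring of two carbons and one oxygen, an epoxide. One ring carbon bears the isobutyl group and a hydrogen and is drawn as a stereocentre; the other is a ring methylene.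

Gas phase, electronic energies, barriers from the separated molecules; the geometries come from B3LYP-D3(BJ)/def2-SVP. The barrier of this step: 16.7 kcal/mol at B3LYP/def2-SVP; 13.1 kcal/mol at B3LYP-D3(BJ)/def2-SVP; the move, -3.6 kcal/mol. The 149 steps of its class computed alike show -4.3 kcal/mol in the median for that change, eight of ten between -5.4 kcal/mol and -3.5 kcal/mol: this step lies inside that span. What to allow for on a next step of this class computed alike: 1.1 kcal/mol around the barrier at B3LYP/def2-SVP with the class's median added, as in eight of ten or more of these steps. For this step too the sum came within the allowance: 12.4 kcal/mol, 0.7 kcal/mol from its barrier at B3LYP-D3(BJ)/def2-SVP.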